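What changes when this diazo ketone meets this vinyl sulfide, and how high is the barrier of the step?

Let us take the reaction as drawn: `CC(=O)[CH:3]=[N+:6]=[N-:1].CS/[CH:9]=[CH:7]/C>>CS[C@@H:9]1[N:1]=[N:6][C@H:3](C(C)=O)[C@H:7]1C`. The step drawn here, read from left to right, is a 1,3-dipolar cycloaddition of a diazo compound to an alkene.

Start with the carbon end of the diazo group. C3 bears one hydrogen and an acetyl group, whose carbonyl carbon is joined directly to C3. From C3 the chain runs on to N6, which carries the formal positive charge, and ends at N1, which carries the formal negative charge. In the other molecule, C7 and C9 are the two carbons of the double bond. C9 bears one hydrogen and a methylsulfanyl group, attached through sulfur, and C7 bears one hydrogen and a methyl group. The double bond is drawn trans, with the methylsulfanyl group and the methyl group on opposite sides of it.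

Now pair the ends. The chain of C3, N6 and N1 has two ends, and the alkene offers two carbons. C3 bonds to C7, and C3-C7 is a new bond. N1 bonds to C9, and N1-C9 is a new bond. C3-N6 drops to a single bond, and C7-C9 drops to a single bond. N6-N1 is drawn as a double bond on both sides of the arrow. The product is a neutral five-membered ring in which C3 bears the acetyl group, C7 the methyl group and C9 the methylsulfanyl group, each beside its one hydrogen.

On geometries from B3LYP-D3(BJ)/def2-SVP throughout: electronic energies in the gas phase, with barriers from the separated molecules. The barrier of this step: 23.7 kcal/mol at B3LYP/def2-SVP; 13.8 kcal/mol at B3LYP-D3(BJ)/def2-SVP; the move, -9.9 kcal/mol. The class's own record, 633 steps computed alike: a median move of -8.4 kcal/mol, eight of ten from -10.2 kcal/mol to -6.8 kcal/mol: this step lies inside that span. In eight of ten or more of these steps the class's median, added to the barrier at B3LYP/def2-SVP, gave the barrier at B3LYP-D3(BJ)/def2-SVP to within 1.8 kcal/mol: on a next step of the class computed alike allow for that much. On this step itself 23.7 kcal/mol with the median added gives 15.3 kcal/mol, 1.5 kcal/mol from the 13.8 kcal/mol at B3LYP-D3(BJ)/def2-SVP: within that allowance.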